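On first seeing `CCC[CH2:5][OH:1].N#CC[N:9]=[CH2:3]>>CCC[CH:5]=[O:1].N#CC[NH:9][CH3:3]`, the forecaster thought of a single metal-free double hydrogen transfer. The step drawn here, read from left to right, is an uncatalysed transfer of two hydrogens from an alcohol to an imine. Partner A is `CCC[CH2:5][OH:1]`, which bears O1, H5, C5 and H1, and partner B is `[CH2:3]=[N:9]CC#N`, which bears C3 and N9. In the drawn structures, C5 carries H5 and the hydroxyl group with O1 and H1, while C3 and N9 are the two ends of the imine double bond. A cyano group stands on the carbon next to N9. Two bonds form, H5-C3 and H1-N9, and two break, H5-C5 and O1-H1. In the same step C5-O1 rises to a double bond and C3-N9 drops to a single bond.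

The forecaster reasoned that H5 would leave C5 as a hydride-like fragment for C3 and that H1 would move to N9 as a proton. The two migrating hydrogens alone would have to hold the arrangement together, with no metal to polarise the partners. The forecaster expected the cyano group to make C3 more electrophilic and N9 less basic. It reasoned that the first effect would aid arrival at C3 and that the second would slightly hinder arrival at N9. The forecaster concluded that the two transfers should stay roughly synchronous. The forecaster argued that the barrier should come from two bonds being stretched in a cyclic geometry with poor orbital overlap. The forecaster judged that a carbon-nitrogen double bond would be traded for a stronger carbon-oxygen double bond and an oxygen-hydrogen bond for a nitrogen-hydrogen bond. It inferred that the step should be close to thermoneutral. The forecaster concluded that the transition state should be central with both hydrogens roughly midway. Both H5-C5 and H1-N9 should be stretched at that point.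

The calculation can now speak to each of these items. The setting, unless another is named: electronic energy, ωB97M-V/def2-TZVP//B3LYP-D3(BJ)/def2-SVP, the gas phase, with a barrier measured from the separated molecules. Among the frontier orbitals of the two partners, the gap from the HOMO of partner B to the LUMO of partner A at B3LYP-D3(BJ)/def2-SVP, 9.1 eV, is larger than the gap from the HOMO of partner A to the LUMO of partner B at B3LYP-D3(BJ)/def2-SVP, 6.3 eV. The energy of the saddle point can be divided into distortion and interaction: the 48.4 kcal/mol of electronic energy to distort partner A, the 9.9 kcal/mol of electronic energy to distort partner B and the electronic interaction energy of -41.1 kcal/mol between them add up to the barrier of 17.2 kcal/mol in electronic energy above the separated molecules at B3LYP-D3(BJ)/def2-SVP in the gas phase. For the barrier itself, the calculation gives a 27.6 kcal/mol barrier at ωB97M-V/def2-TZVP//B3LYP-D3(BJ)/def2-SVP in the gas phase, in electronic energy, above the separated molecules. The blind forecast of 38.0 kcal/mol for the barrier in electronic energy above the separated molecules at ωB97M-V/def2-TZVP//B3LYP-D3(BJ)/def2-SVP in the gas phase proved 10.4 kcal/mol too high.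

The geometry comes next. The path opens with H5-C5 at 1.11 Å at the reactant end of the path, and the optimised saddle point has H5-C5 at 1.30 Å at the transition state. The forecast of 1.35 Å for H5-C5 proved 0.05 Å too long, which counts as a hit. At N9 the computed saddle point has H1-N9 at 1.22 Å. The forecast of 1.25 Å for H1-N9 proved 0.03 Å too long, which counts as a hit. The other two bonds of that structure appear as H5-C3 at 1.46 Å and O1-H1 at 1.25 Å.

How far have the bonds come at this point? The bond orders are of Wiberg's kind, in the IAO basis and the charges are IAO charges, at B3LYP-D3(BJ)/def2-SVP. The four forming and breaking bonds have made 48% of their change in bond order on average at the transition state. At the transition state, H5-C5 and H5-C3 are about equally far along, and at the transition state, O1-H1 and H1-N9 are about equally far along. The blind forecast that the transition state would be central holds: the saddle point is central.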